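`C/[N:9]=[CH:3]/[CH:7]=[CH:2]\[O:1][C:6](=O)c1cccc([N+](=O)[O-])c1`

What happens to this acyl shift when the group on C6 is 3-nitrophenyl in one molecule and (trimethylsilyl)methyl in the other?

Good question, and we can begin with the drawings, `C/[N:9]=[CH:3]/[CH:7]=[CH:2]\[O:1][C:6](=O)c1cccc([N+](=O)[O-])c1` and `C/[N:9]=[CH:3]/[CH:7]=[CH:2]\[O:1][C:6](=O)C[Si](C)(C)C`. In each, C6 is the ester carbonyl carbon, bonded to O1. O1 is joined to C2, and the chain runs on through C7 and C3 to the imine nitrogen N9, which bears a methyl group. Across the reaction, N9-C6 forms and O1-C6 breaks. C2-O1 and C3-C7 rise to double bonds, and N9-C3 and C2-C7 drop to single bonds. The acyl group ends up on nitrogen, as in `CN(/C=C\C=O)C(=O)c1cccc([N+](=O)[O-])c1`.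

The varied group sits directly on C6, an atom that gains one bond and loses one. In one member a ring carbon is bonded to C6, with the nitro group at the meta position of that ring. In the other a methylene carbon is bonded to C6, and silicon stands next to that methylene.

From these structures alone, what might one guess? The forecaster reasoned that the (trimethylsilyl)methyl group would push electron density toward the carbonyl and leave C6 less electrophilic. It reasoned that the aryl ring would stabilise the starting ester by conjugation, but that the meta nitro group would drain that conjugation and make C6 more electrophilic. The forecaster concluded that the 3-nitrophenyl member should have the lower barrier, and it guessed a size for the gap.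

Unless something else is named, an energy here is an electronic energy at ωB97M-V/def2-TZVP on geometries from B3LYP-D3(BJ)/def2-SVP in the gas phase, and a barrier is counted from the reactant at its lowest located minimum. On the order of the two barriers, the blind forecast that the 3-nitrophenyl member would have the lower barrier holds: the barrier in electronic energy above the reactant at its lowest located minimum at ωB97M-V/def2-TZVP//B3LYP-D3(BJ)/def2-SVP in the gas phase for the 3-nitrophenyl member, 11.8 kcal/mol, is lower than that for the (trimethylsilyl)methyl member, 16.7 kcal/mol. The blind forecast of 3.0 kcal/mol for the gap by which the 3-nitrophenyl member would lie below the other, both barriers taken in electronic energy above the reactant at its lowest located minimum at ωB97M-V/def2-TZVP//B3LYP-D3(BJ)/def2-SVP in the gas phase, came out 1.9 kcal/mol too small, which counts as a hit.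

Going from one member to the other in the calculation, the barrier in electronic energy above the reactant at its lowest located minimum at ωB97M-V/def2-TZVP//B3LYP-D3(BJ)/def2-SVP in the gas phase of the 3-nitrophenyl member lies 4.9 kcal/mol below that of the (trimethylsilyl)methyl member.

Now take each transition state in turn. The group sits on C6. The bonds to ask about are N9-C6, the one that forms, and O1-C6, the one that breaks, and then the charges on N9, O1 and C6. The charges are IAO charges and the bond orders are of Wiberg's kind, in the IAO basis, at B3LYP-D3(BJ)/def2-SVP. Setting the two members side by side, the two members are about the same in the share of its change in bond order that N9-C6 has made, the share of its change in bond order that O1-C6 has made, the charge on N9, the charge on O1 and the charge on C6, all at the transition state. As for the position along the path, the transition state is early in both members.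

Next comes the place where the step ends: the reaction energy in electronic energy between the separate, relaxed molecules of the two sides at ωB97M-V/def2-TZVP//B3LYP-D3(BJ)/def2-SVP in the gas phase for the (trimethylsilyl)methyl member, -3.3 kcal/mol, and that for the 3-nitrophenyl member, -3.5 kcal/mol, are about the same.

The optimised structures carry barriers of their own, and there the barrier in electronic energy above the reactant at its lowest located minimum at B3LYP-D3(BJ)/def2-SVP in the gas phase for the 3-nitrophenyl member, 11.5 kcal/mol, is lower than that for the (trimethylsilyl)methyl member, 13.7 kcal/mol.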